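Start with the drawing, and with what sits around the atoms that react: `C[C:3]#[N+:8][CH-:5]/[CH:4]=[C:7](/c1cccc(C#N)c1)[CH3:1]>>C/[CH:3]=[N:8]/[CH:5]=[CH:4]\[C:7](c1cccc(C#N)c1)=[CH2:1]`. C1 is a methyl carbon on C7, and C7 also carries a benzene ring with a cyano group on it. C7 is double-bonded to C4, and C4 is joined to C5, which bears one hydrogen and the negative charge. C5 is joined to N8, which bears the positive charge, and N8 is triple-bonded to C3, a carbon whose only other neighbour is a methyl group. H1-C1 breaks and H1-C3 forms. In the drawn product, C1-C7 rises to a double bond, C4-C5 rises to a double bond, C7-C4 drops to a single bond and C3-N8 drops to a double bond. C1 ends up as a methylene end, and C3 carries the moved hydrogen beside its methyl group.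

As drawn, from left to right, this step is a [1,6] shift of hydrogen from a methyl group, cis to the dipole on the far carbon of the vinyl group, to the nitrile carbon of a C-vinyl nitrile ylide, giving a 2-azatriene.

Anyone planning around this compound has two questions straight away: how high is the barrier for moving that hydrogen, and what is the energy change between the two ends? A third comes with any computed number: how far does the barrier differ from one level of theory to another?

The saddle point and the minima on both sides were optimised at B3LYP-D3(BJ)/def2-SVP, and each further level here is a single-point energy on those geometries. Unless the sentence names something else, read every energy as electronic energy at B3LYP-D3(BJ)/def2-SVP in the gas phase and every barrier as measured from the reactant at its lowest located minimum. In the calculation, the hydrogen shift has a barrier of 12.7 kcal/mol above the reactant at its lowest located minimum, in electronic energy at B3LYP-D3(BJ)/def2-SVP in the gas phase. The step as a whole comes with a -19.3 kcal/mol reaction energy between the reactant and the product, each at its lowest located minimum, in electronic energy at B3LYP-D3(BJ)/def2-SVP in the gas phase.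

Next comes a second functional, with the basis set unchanged. Here the shift has a barrier of 12.4 kcal/mol above the reactant at its lowest located minimum, in electronic energy at ωB97X-D/def2-SVP//B3LYP-D3(BJ)/def2-SVP in the gas phase. The step as a whole comes with a -22.2 kcal/mol reaction energy between the reactant and the product, each at its lowest located minimum, in electronic energy at ωB97X-D/def2-SVP//B3LYP-D3(BJ)/def2-SVP in the gas phase. From B3LYP-D3(BJ)/def2-SVP to ωB97X-D/def2-SVP//B3LYP-D3(BJ)/def2-SVP the barrier, counted from the reactant at its lowest located minimum, moves by 0.3 kcal/mol: the two values count as about the same; both barriers are in electronic energy in the gas phase.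

The last single point keeps that second functional and changes the basis set. The hydrogen shift now has a barrier of 13.7 kcal/mol above the reactant at its lowest located minimum, in electronic energy at ωB97X-D/def2-TZVP//B3LYP-D3(BJ)/def2-SVP in the gas phase. The step as a whole comes with a -23.3 kcal/mol reaction energy between the reactant and the product, each at its lowest located minimum, in electronic energy at ωB97X-D/def2-TZVP//B3LYP-D3(BJ)/def2-SVP in the gas phase.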